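In `CC/[CH:1]=[N+:3](/C)[O-:2].FC(F)(F)C[C:6]#[CH:8]>>CC[C@H:1]1[N:3](C)[O:2][C:6](CC(F)(F)F)=[CH:8]1`, two new bonds form, C1-C8 and O2-C6, while C1-N3 drops to a single bond and C8-C6 drops to a double bond. The left-hand molecule is a nitrone, a chain of three atoms in which C1 is double-bonded to N3 and N3 is bonded to O2. C1 bears one hydrogen and an ethyl group. N3 bears a methyl group and a formal positive charge, and O2, the end of the chain, bears a formal negative charge. The right-hand molecule is a terminal alkyne. C8, its end carbon, bears one hydrogen. C6, the inner carbon of the triple bond, bears a methylene group, and that methylene group carries a trifluoromethyl group. The product contains a new ring of five atoms, C1, N3, O2, C6 and C8. C1 is now a saturated ring carbon bearing C8 as its fourth substituent, C6 now bears O2 in the ring, and N3 and O2 are formally neutral. We have computed 55 reactions of this reaction's class ourselves and counted them into a card (a summary in numbers, counted over reactions of one class); as drawn, each of them is a 1,3-dipolar cycloaddition of a nitrone to an alkyne; all of them pair a nitrone with a terminal alkyne; where a reaction has more than one path, the card counts the one that bonds the substituted carbon of the alkyne to the oxygen end of the dipole. The level is ωB97M-V/def2-TZVP//B3LYP-D3(BJ)/def2-SVP in the gas phase, the energies are electronic, and a barrier counts from the separated molecules. With 10.6 kcal/mol as their median, eight of ten of the card's barriers fall between 8.0 kcal/mol and 12.7 kcal/mol. Tried on its own members, each left out in turn, the median of the others misses the calculated barrier by 1.5 kcal/mol on the mean; 67% of these estimates lie within two kcal/mol. This reaction's own estimate, made without it, is 10.5 kcal/mol. The calculation on this reaction itself puts the barrier at 11.5 kcal/mol. Of the card's barriers eight in ten fill a range, and this one lies inside it. The estimate missed by 1.0 kcal/mol, too low; that is smaller than the card's mean error of 1.5 kcal/mol. At the saddle point, in eight of ten of the card's reactions C1-C8 measures between 2.13 Å and 2.20 Å; the card's estimate is 2.16 Å, the calculated length 2.19 Å; in eight of ten of the card's reactions O2-C6 measures between 2.07 Å and 2.24 Å; the card's estimate is 2.16 Å, the calculated length 2.16 Å.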